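Here is today's step, and read it with me by its labels: `COC[C@H]1[C@H](C(=O)OC)[C@H:7]2[CH:2]=[CH:3][C@@H:5]1[C:6](=O)[O:4]2>>O=[C:6]=[O:4].COC[C@H]1[C@H](C(=O)OC)[CH:7]=[CH:2][CH:3]=[CH:5]1`. Which groups sit beside the reacting atoms? The ring carbon bonded to C7 carries a methyl ester group, and the ring carbon bonded to C5 carries a methoxymethyl group. The step drawn here, read from left to right, is a retro-Diels-Alder loss of carbon dioxide from the bicyclic adduct of a 2-pyrone and an alkene.

What do you have on the left? The reactant `COC[C@H]1[C@H](C(=O)OC)[C@H:7]2[CH:2]=[CH:3][C@@H:5]1[C:6](=O)[O:4]2` is a single molecule with two bridgehead carbons, C5 and C7, each bearing one hydrogen. Three bridges join them. One is the alkene C2-C3, with C2 bonded to C7 and C3 bonded to C5. Another is the lactone unit, with the carbonyl carbon C6 bonded to C5 and the ring oxygen O4 bonded to C7. The third is the pair of carbons that carry the ester and methoxymethyl groups, each with one hydrogen of its own.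

And on the right? You have two molecules: carbon dioxide `O=[C:6]=[O:4]`, made up of C6, O4 and the carbonyl oxygen of the lactone, and the cyclohexadiene `COC[C@@H]1C=CC=C[C@H]1C(=O)OC`. The ring of that diene has six carbon atoms.

Which bonds are gone? C5-C6 breaks and C7-O4 breaks. Which are new? No two atoms that stand apart in the reactant become bonded in the products, and what you find instead is a change of bond order as drawn. O4-C6 rises to a double bond, C2-C7 rises to a double bond, C5-C3 rises to a double bond, and C3-C2 drops to a single bond.

The geometries come from B3LYP-D3(BJ)/def2-SVP and stay the same at both levels; reaction energies are differences between the separate, relaxed molecules of the two sides; the comparison is of electronic energies in the gas phase. The reaction energy of this step is -2.3 kcal/mol at B3LYP-D3(BJ)/def2-SVP, -1.2 kcal/mol at ωB97M-V/def2-TZVP: the reaction energy shifts by +1.1 kcal/mol. Over 384 counted steps of this class, the median shift is +1.5 kcal/mol, with eight of ten between +0.7 kcal/mol and +2.7 kcal/mol; this step, one of those counted, lies inside that span. Given a further step of the class, the estimate of the reaction energy at ωB97M-V/def2-TZVP is the value at B3LYP-D3(BJ)/def2-SVP plus 1.5 kcal/mol, allowing 1.2 kcal/mol (how far the span above reaches from its median); the margin tells how well the one level can stand in for the other in this class, not how accurate either is. For this step the rule yields -2.3 kcal/mol plus 1.5 kcal/mol, that is -0.8 kcal/mol, where ωB97M-V/def2-TZVP gives -1.2 kcal/mol, a gap of 0.4 kcal/mol, inside the margin.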